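Note to self, what sits where in `C=CC[N+:9](=[CH2:1])[O-:5].C=CC[CH:2]=[CH2:8]>>C=CC[N:9]1[CH2:1][CH2:8][C@H:2](CC=C)[O:5]1`: N9 carries an allyl group, C1 is a methylene end double-bonded to N9, and O5 is singly bonded to N9; on the other molecule, C2 carries one hydrogen and an allyl group, and C8 is a methylene end double-bonded to C2.

The step drawn here, read from left to right, is a 1,3-dipolar cycloaddition of a nitrone to an alkene.

The left-hand molecule is the nitrone, with a formal plus charge on N9 and a formal minus charge on O5, and neutral overall. The right-hand molecule is a diene with two terminal double bonds separated by one methylene, and C8-C2 is the one drawn as reacting. Right of the arrow stands a single neutral molecule with a ring of five atoms: N9, C1, C8, C2 and O5 in that order, with O5 bonded back to N9. C1-C8 is a new bond between the two methylene ends, and O5-C2 is a new bond from the oxygen to the carbon bearing the allyl group. Neither double bond at the reacting atoms remains: C1-N9 drops to a single bond, and C8-C2 drops to a single bond. The formal charges on N9 and O5 are absent in the product. C2, bonded there to O5, C8, a hydrogen and the allyl group, is drawn with a defined configuration.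

One set of geometries, optimised at B3LYP-D3(BJ)/def2-SVP, serves both levels; reaction energies are differences between the separate, relaxed molecules of the two sides; all energies are electronic energies in the gas phase.

This step's reaction energy is -28.0 kcal/mol at B3LYP/def2-SVP and -34.3 kcal/mol at B3LYP-D3(BJ)/def2-SVP, a shift of -6.3 kcal/mol.

Within the class, over 482 counted steps, the shift has a median of -7.4 kcal/mol, eight of ten from -9.0 kcal/mol to -6.1 kcal/mol; this step is among those counted and lies inside that span.

With a further step of this class in hand, the class's rule gives its reaction energy at B3LYP-D3(BJ)/def2-SVP as the one at B3LYP/def2-SVP less 7.4 kcal/mol, allowing 1.6 kcal/mol, that span's farthest reach from its median; it is the shift's spread that the margin measures: how near either level comes to the true value is another matter.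

For this step the rule yields -28.0 kcal/mol less 7.4 kcal/mol, that is -35.4 kcal/mol; the calculation at B3LYP-D3(BJ)/def2-SVP has -34.3 kcal/mol; 1.1 kcal/mol apart, inside the margin.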